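Notes to self on this step. Start with the drawing: `COC(=O)[N-:9][N+:1](C)=[CH2:4].CN(C)C(=O)[C:8]#[CH:7]>>COC(=O)[N:9]1[N:1](C)[CH2:4][CH:7]=[C:8]1C(=O)N(C)C`. N9 carries the methoxycarbonyl group and a formal negative charge. N1, right next to it, carries a methyl group and a formal positive charge, and it is double-bonded to the methylene end C4. On the other partner, C8 bears the dimethylamide group and C7 is the terminal alkyne carbon with its hydrogen. Two bonds form, C4-C7 and N9-C8, and a five-membered ring closes through N9, N1, C4, C7 and C8. C4-N1 drops to a single bond, and C7-C8 drops from a triple to a double bond. As drawn, from left to right, this step is a 1,3-dipolar cycloaddition of an azomethine imine to an alkyne.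

What would one expect from these structures alone? The forecaster reasoned that the carbamate would reduce the nucleophilicity of N9 and raise the barrier. It reasoned that a tertiary amide would activate the alkyne only moderately. The forecaster judged that distorting the partners would cost a modest price. It expected no help from solvation. For the energy of the whole step, the forecaster reasoned that two sigma bonds would replace two pi bonds, and that the charge-separated dipole would be neutralised. It expected some of that gain to go with the conjugation between the carbamate and the anionic nitrogen. It also expected some loss from what it mistook for a less substituted double bond in the product, whose C7-C8 double bond is in fact trisubstituted.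

Now, how high is the climb? Before any number, the convention: unless something else is named, an energy here is an electronic energy at ωB97M-V/def2-TZVP on geometries from B3LYP-D3(BJ)/def2-SVP in the gas phase and a barrier is counted from the separated molecules. The saddle point has a barrier that comes to 4.6 kcal/mol in electronic energy above the separated molecules at ωB97M-V/def2-TZVP//B3LYP-D3(BJ)/def2-SVP in the gas phase. The blind forecast of 22.0 kcal/mol for the barrier in electronic energy above the separated molecules at ωB97M-V/def2-TZVP//B3LYP-D3(BJ)/def2-SVP in the gas phase lies 17.4 kcal/mol over the calculated value.

Next, the kinds of energy, one at a time. Zero-point energy is the vibrational energy that a molecule keeps even in its lowest vibrational state. Including it brings a barrier that comes to 5.7 kcal/mol in electronic energy with zero-point energy above the separated molecules at ωB97M-V/def2-TZVP//B3LYP-D3(BJ)/def2-SVP in the gas phase. Enthalpy gives a barrier that comes to 5.3 kcal/mol in enthalpy above the separated molecules at ωB97M-V/def2-TZVP//B3LYP-D3(BJ)/def2-SVP in the gas phase. The free-energy step of the ladder brings a barrier that comes to 19.4 kcal/mol in free energy (harmonic, 1 atm) above the separated molecules at ωB97M-V/def2-TZVP//B3LYP-D3(BJ)/def2-SVP in the gas phase. Changing the standard state gives a barrier that comes to 17.5 kcal/mol in free energy (harmonic, 1 M) above the separated molecules at ωB97M-V/def2-TZVP//B3LYP-D3(BJ)/def2-SVP in the gas phase. With the treatment of low modes, the entry is a barrier that comes to 20.0 kcal/mol in free energy (low modes after Grimme, 1 atm) above the separated molecules at ωB97M-V/def2-TZVP//B3LYP-D3(BJ)/def2-SVP in the gas phase. The last rung is a barrier that comes to 18.1 kcal/mol in free energy (low modes after Grimme, 1 M) above the separated molecules at ωB97M-V/def2-TZVP//B3LYP-D3(BJ)/def2-SVP in the gas phase.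

Then the other question: where does the count start? Moving the zero to the complex gives a barrier that comes to 13.3 kcal/mol in electronic energy above the complex of the two partners at ωB97M-V/def2-TZVP//B3LYP-D3(BJ)/def2-SVP in the gas phase. From that same complex, free energy gives a barrier that comes to 15.0 kcal/mol in free energy (harmonic, 1 atm) above the complex of the two partners at ωB97M-V/def2-TZVP//B3LYP-D3(BJ)/def2-SVP in the gas phase. Enthalpy there gives a barrier that comes to 12.5 kcal/mol in enthalpy above the complex of the two partners at ωB97M-V/def2-TZVP//B3LYP-D3(BJ)/def2-SVP in the gas phase. Counted from the complex of the two partners the barrier in electronic energy at B3LYP-D3(BJ)/def2-SVP in the gas phase is 11.4 kcal/mol higher than counted from the separated molecules. One caution: in a basis of this size each partner borrows the other's basis functions once the two are close, which lowers the complex and the transition state by a few kcal/mol against the separated molecules (basis-set superposition).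

Where does the step lead? The path ends with a reaction energy of -53.8 kcal/mol in electronic energy between the minima at the two ends of the path at ωB97M-V/def2-TZVP//B3LYP-D3(BJ)/def2-SVP in the gas phase. The geometry method has a reaction energy of -52.3 kcal/mol in electronic energy between the minima at the two ends of the path at B3LYP-D3(BJ)/def2-SVP in the gas phase. The separated species give a reaction energy of -64.0 kcal/mol in electronic energy between the separate, relaxed molecules of the two sides at ωB97M-V/def2-TZVP//B3LYP-D3(BJ)/def2-SVP in the gas phase. The blind forecast of -47.0 kcal/mol for the reaction energy in electronic energy between the separate, relaxed molecules of the two sides at ωB97M-V/def2-TZVP//B3LYP-D3(BJ)/def2-SVP in the gas phase lies 17.0 kcal/mol over the calculated value.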